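Looking at `c1c(N2N=C(/C(C2=O)=C/[NH:9][CH:1]CCSC)c2ccccc2)cccc1.COC([CH:7]=[CH2:6])=O>>c1ccccc1N1C(=O)/C(C(c2ccccc2)=N1)=C\[NH:9][C@H:1]([CH2:6][CH:7]C(=O)OC)CCSC`, the forecaster thought the radical at C1 should suit the alkene of the methyl acrylate. It reasoned that a radical next to N9 would be electron-rich and well matched to an electron-poor alkene. The forecaster expected charge transfer from the radical into the acrylate to help the transition state.

The drawing shows an attack of a carbon radical on an alkene that bears an acceptor group.

Which bonds are involved? C6 is the methylene end of the alkene, and C7 bears the ester group. C1-C6 forms, C6-C7 becomes single, and in the product the radical stands on C7.

What would the nitrogen do for the radical? The forecaster argued that the lone pair of N9 would be tied up in push-pull conjugation reaching the ring carbonyl. It reasoned that this should make the radical less nucleophilic and more stabilised than a plain alkyl radical. That stabilisation should raise the barrier slightly.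

How long should the forming bond be? The forecaster judged that a sigma bond gained for a pi bond should make the transition state early. It expected C1-C6 to remain long there, and it thought the stabilised radical might draw that bond slightly tighter.

How high should the barrier be? The forecaster expected a modest rise in electronic energy, since the partners should partly lose a stabilising contact. It reasoned that the entropy of bringing the two together should be largely paid in advance, and that stiffening of the soft modes between them should add a further cost.

What does the calculation give?

The origin of both geometries and energies is a neural network potential named OrbMol v2.

Barriers count from the two partners' complex, in gas-phase free energy (298 K and 1 atm, Grimme's treatment of low modes).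

The step faces a barrier that comes to 10.8 kcal/mol. The start is one located arrangement of the partners, in one conformer, which need not be the lowest.

The blind forecast of 10.0 kcal/mol for the barrier lay 0.8 kcal/mol too low.

And the balance of the step as a whole? The calculation places a -11.0 kcal/mol reaction energy between the path's two minima beside that barrier.

What do the bonds look like in the three pictures? The alkene of the methyl acrylate has C6-C7 at 1.33 Å at the path's start, C6-C7 measuring 1.36 Å at the saddle point and C6-C7 measuring 1.48 Å in the path's last minimum. The link from the radical carbon to the nitrogen shows C1-N9 of length 1.35 Å at the start of the path, C1-N9 measuring 1.37 Å at the saddle point and C1-N9 measuring 1.45 Å at the end of the path.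

That leaves the new bond. The optimised product has C1-C6 of length 1.55 Å at the path's product end, and the saddle point has C1-C6 of length 2.23 Å in the transition state.

The forecast of 2.29 Å for C1-C6 turned out 0.06 Å too long. The potential was built to copy ωB97M-V with def2-TZVPD. Not drawn is a hydrogen bond at all three points, from a hydrogen on nitrogen of the substrate to a carbonyl oxygen of the substrate.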